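`CC(C)(C)[C@@:4]1(C(F)(F)F)[CH2:7][C:6](=O)[O:3]1`

C7-C4 and O3-C6 are the two bonds that have to break in `CC(C)(C)[C@@:4]1(C(F)(F)F)[CH2:7][C:6](=O)[O:3]1>>CC(C)(C)[C:4](C(F)(F)F)=[O:3].O=[C:6]=[CH2:7]`, and no bond has to be made between atoms that are still apart. The step drawn here, read from left to right, is a [2+2] cycloreversion of a beta-lactone to a ketene and a carbonyl compound. The reactant `CC(C)(C)[C@@:4]1(C(F)(F)F)[CH2:7][C:6](=O)[O:3]1` is a lactone with a four-membered ring. Its C4 carries the ring oxygen O3, the methylene carbon C7, a tert-butyl group and a trifluoromethyl group, and it is the one stereocentre of the molecule. C6 is the carbonyl carbon of the lactone, bonded to O3, to C7 and to the exocyclic carbonyl oxygen. Loss of C7-C4 and O3-C6 cuts the ring into two fragments, one made up of C4 and O3, the other of C6 and C7. C4-O3 rises to a double bond, and the first fragment is the ketone `CC(C)(C)[C:4](=[O:3])C(F)(F)F`, with C4 as its carbonyl carbon and no stereocentre. C7-C6 rises to a double bond, and the second fragment is the ketene `[CH2:7]=[C:6]=O`, in which C6 is double-bonded both to the methylene end C7 and to its oxygen. One level serves throughout, B3LYP-D3(BJ)/def2-SVP, and the energies are electronic; every structure stays as optimised in the gas phase; a solvent model changes the energy alone; the zero of every barrier is the reactant at its lowest located minimum. The barrier of this step is 56.3 kcal/mol in a conductor-like polarizable continuum model of acetonitrile, 56.8 kcal/mol in the SMD (solvation model based on density) continuum model of acetonitrile: the change of model shifts the barrier by +0.5 kcal/mol. With 167 steps of this class counted, eight of ten shifts lie from +0.3 kcal/mol to +0.8 kcal/mol, around a median of +0.5 kcal/mol; this step is one of the counted; it lies within that span. Turning to a further step of this class, the estimate of the barrier in the SMD model of acetonitrile is the value in the conductor-like model of acetonitrile plus 0.5 kcal/mol; that estimate has a margin of 0.3 kcal/mol, the span's greatest distance from the median; the margin tells how well the one model's barrier can stand in for the other's, nothing on either model's accuracy; the margin of this class is larger than half of its median shift (0.3 kcal/mol against 0.5 kcal/mol): in eight of ten counted steps the barrier shifts the same way, by +0.3 kcal/mol at one end and +0.8 kcal/mol at the other. Put to this step, the rule gives 56.3 kcal/mol plus 0.5 kcal/mol, or 56.8 kcal/mol: to the tenth the barrier computed in the SMD model of acetonitrile; the barrier in the conductor-like model of acetonitrile, left as it is, lies 0.5 kcal/mol from the value computed in the SMD model of acetonitrile.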